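Which nitrogen of the silyl azide ends up on which carbon of the methylthio alkyne, and how high is the barrier each way?

Let us begin with what the drawings tell us. The azide `C[Si](C)(C)[N:5]=[N+:1]=[N-:3]` is a chain of three nitrogens. N5 carries the trimethylsilyl group, N1 stands in the middle with a formal positive charge, and N3 is the bare terminal atom with a formal negative charge. The alkyne `CS[C:9]#[CH:6]` has two carbons joined by a triple bond. C9 carries the methylthio group through its sulfur, and C6 carries only a hydrogen. So each molecule has one substituted end and one bare end.

Two ends can meet two ends in two ways, and that is the fork. In one way, N5 bonds to C9 and N3 bonds to C6: `C[Si](C)(C)[N:5]=[N+:1]=[N-:3].CS[C:9]#[CH:6]>>CS[c:9]1[n:5]([Si](C)(C)C)[n:1][n:3][cH:6]1`. The silylated nitrogen then sits right beside the sulfur-bearing carbon in the product `CS[c:9]1[cH:6][n:3][n:1][n:5]1[Si](C)(C)C`. This path is called substituted carbon at substituted nitrogen. In the other way, N5 bonds to C6 and N3 bonds to C9: `C[Si](C)(C)[N:5]=[N+:1]=[N-:3].CS[C:9]#[CH:6]>>CS[c:9]1[n:3][n:1][n:5]([Si](C)(C)C)[cH:6]1`. The silylated nitrogen then sits beside the carbon with the hydrogen, in the product `CSc1cn([Si](C)(C)C)nn1`. This path is called substituted carbon at terminal nitrogen. Each path forms two new bonds and closes a ring of five atoms, made of the three nitrogens and the two alkyne carbons.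

What might someone reason from the structures alone? The forecaster reasoned that the sulfur lone pair would raise the filled frontier orbital of the alkyne. It reasoned that the largest coefficient of that orbital would sit on C6. The forecaster thought that silicon on N5 would leave the azide comparatively poor in electrons. It reasoned that the acceptor orbital of the azide would have its larger coefficient on N3. The forecaster expected that N3 would bond to C6 and that N5 would close onto C9. It argued that the neighbouring sulfur lone pair would stabilise any charge at C9. The forecaster expected that the substituted carbon at substituted nitrogen path would have the lower barrier.

Energies are given in electronic energy at ωB97M-V/def2-TZVP//B3LYP-D3(BJ)/def2-SVP in the gas phase, unless something else is named, and a barrier is counted from the separated molecules. The blind forecast that the substituted carbon at substituted nitrogen path would have the lower barrier does not hold: the barrier in electronic energy above the separated molecules at ωB97M-V/def2-TZVP//B3LYP-D3(BJ)/def2-SVP in the gas phase on the substituted carbon at terminal nitrogen path, 20.6 kcal/mol, and that on the substituted carbon at substituted nitrogen path, 20.7 kcal/mol, are about the same.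

As a single gap, the barrier in electronic energy above the separated molecules at ωB97M-V/def2-TZVP//B3LYP-D3(BJ)/def2-SVP in the gas phase of the substituted carbon at substituted nitrogen path and that of the substituted carbon at terminal nitrogen path lie 0.1 kcal/mol apart, which counts as about the same. The substituted carbon at terminal nitrogen path and the substituted carbon at substituted nitrogen path lie too close to name a winner.

Now let us look inside the two transition states. In each, the reacting atoms form a ring of five atoms. The charges are IAO charges and the bond orders are of Wiberg's kind, in the IAO basis, at B3LYP-D3(BJ)/def2-SVP. The transition state is early in both paths.

Take the new bonds N5-C9 and N3-C6: N5-C9 has covered 23% of the way to its product bond order at the transition state of the substituted carbon at substituted nitrogen path, and N3-C6 has covered 26% of the way to its product bond order. N3-C6 and N5-C9 are about equally far along at the transition state of the substituted carbon at substituted nitrogen path. For the rival pair N5-C6 and N3-C9, N5-C6 has covered 27% of the way to its product bond order at the transition state of the substituted carbon at terminal nitrogen path, and N3-C9 has covered 21% of the way to its product bond order.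

Now the charges, beginning at the azide ends: the two paths are about the same in the charge on N5 and the charge on N3, all at the transition state. The alkyne carbons have their own values. The path that joins N5 to C9 shows a charge of -0.19 e on C9 at the transition state of the substituted carbon at substituted nitrogen path and a charge of -0.25 e on C6. The path that joins N5 to C6 shows a charge of -0.23 e on C9 at the transition state of the substituted carbon at terminal nitrogen path and a charge of -0.22 e on C6.

At the end of each path stands the ring product, and the reaction energy in electronic energy between the separate, relaxed molecules of the two sides at ωB97M-V/def2-TZVP//B3LYP-D3(BJ)/def2-SVP in the gas phase on the substituted carbon at terminal nitrogen path, -66.9 kcal/mol, and that on the substituted carbon at substituted nitrogen path, -66.3 kcal/mol, are about the same.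

The method behind the geometries has its own pair of barriers, and here the barrier in electronic energy above the separated molecules at B3LYP-D3(BJ)/def2-SVP in the gas phase on the substituted carbon at terminal nitrogen path, 15.3 kcal/mol, is higher than that on the substituted carbon at substituted nitrogen path, 14.0 kcal/mol.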